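Which bonds have to be made and broken in `CO[C@H:4]1[C:8](=O)[CH:3]=[C:6]1Oc1ccccc1>>CO/[CH:4]=[C:6](\Oc1ccccc1)[CH:3]=[C:8]=O`? C8-C4 breaks, and the ring of four carbons, C4, C8, C3 and C6, opens at that point. C8-C3 rises to a double bond. C6-C4 rises to a double bond. C3-C6 drops to a single bond. No pair of atoms that is unbonded on the left is bonded on the right. The groups stay on their carbons: C4 keeps the methoxy group and its hydrogen, C6 keeps the phenoxy group, C8 keeps its oxygen and C3 keeps its hydrogen. As drawn, from left to right, this step is an electrocyclic ring opening of a cyclobutenone to a vinylketene.

Three things are open. How high is the saddle point between these two structures? How do the two sides stand to each other in energy? And how far do those numbers differ from one level to the next?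

A sceptic asks where any such number comes from, so the geometries have to be named at the outset. The saddle point and the minima on both sides were optimised at B3LYP-D3(BJ)/def2-SVP, and every other level here is a single point on those geometries. One convention covers what comes next: barriers are counted from the reactant at its lowest located minimum; unless something else is named they are given in electronic energy, in the gas phase, at B3LYP-D3(BJ)/def2-SVP.

So how high is the saddle point? The calculation finds a barrier in electronic energy above the reactant at its lowest located minimum at B3LYP-D3(BJ)/def2-SVP in the gas phase that comes to 21.5 kcal/mol. What separates the two sides of the step? Here the answer is a 0.5 kcal/mol reaction energy in electronic energy between the separate, relaxed molecules of the two sides at B3LYP-D3(BJ)/def2-SVP in the gas phase.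

A sceptic puts the same two questions again. On the same structures, the saddle point now stands at a barrier in electronic energy above the reactant at its lowest located minimum at B3LYP/def2-SVP//B3LYP-D3(BJ)/def2-SVP in the gas phase that comes to 22.3 kcal/mol. For the two sides, the computed figure is a 2.3 kcal/mol reaction energy in electronic energy between the separate, relaxed molecules of the two sides at B3LYP/def2-SVP//B3LYP-D3(BJ)/def2-SVP in the gas phase. How far apart do these two barriers lie? In electronic energy in the gas phase, the change from B3LYP-D3(BJ)/def2-SVP to B3LYP/def2-SVP//B3LYP-D3(BJ)/def2-SVP moves the barrier, counted from the reactant at its lowest located minimum, by 0.8 kcal/mol, which counts as about the same.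

The same two questions go out once more. What becomes of the saddle point? The calculation assigns a barrier in electronic energy above the reactant at its lowest located minimum at ωB97M-V/def2-TZVP//B3LYP-D3(BJ)/def2-SVP in the gas phase that comes to 24.3 kcal/mol. And of the two sides? They are separated by a 3.1 kcal/mol reaction energy in electronic energy between the separate, relaxed molecules of the two sides at ωB97M-V/def2-TZVP//B3LYP-D3(BJ)/def2-SVP in the gas phase. The last thing to establish is the distance from the barrier at the geometry's own level: in electronic energy in the gas phase, the change from B3LYP-D3(BJ)/def2-SVP to ωB97M-V/def2-TZVP//B3LYP-D3(BJ)/def2-SVP raises the barrier, counted from the reactant at its lowest located minimum, by 2.8 kcal/mol.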